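The forecaster could see the structures, the bonds that change, the level and the medium, and it could see no number of the calculation. The step is `CO[C:3]1=[C:5](OC)[C@H:4](OC(C)(C)C)[C:1]1=O>>CO[C:3](/[C:5](OC)=[CH:4]/OC(C)(C)C)=[C:1]=O`. The step drawn here, read from left to right, is an electrocyclic ring opening of a cyclobutenone to a vinylketene.

What does the drawing hold? The ring of the reactant has four atoms. C1 carries the carbonyl oxygen, C3 and C5 each carry a methoxy group and share the ring double bond, and C4 carries a hydrogen and the tert-butoxy group. C1-C4 breaks, so the ring opens. C3-C5 drops to a single bond. C1-C3 rises to a double bond, and C5-C4 rises to a double bond. In the product, C3, C1 and the oxygen make up the ketene unit.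

How high should the barrier be? The forecaster reasoned that the substituents would lower it. It argued that the tert-butoxy group on C4 should turn outward and help the transition state by donation into the breaking bond. It thought that the methoxy groups on C3 and C5 would stabilize the four-carbon array as it develops. The carbonyl group was expected to help the electrons reorganize.

How long should the breaking bond be at the transition state? The forecaster expected a stretch of C1-C4 short of any extreme. It reasoned that the donor on C4 would allow a shorter elongation than a bare ring needs.

Where should the transition state lie on the path? The forecaster judged the step to be close to thermoneutral, and it concluded that the transition state would be central.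

Now the climb itself. What follows is electronic energy at ωB97M-V/def2-TZVP on geometries from B3LYP-D3(BJ)/def2-SVP in the gas phase wherever nothing else is named, with each barrier counted from the minimum at the reactant end of the path. The calculation finds a 29.2 kcal/mol barrier in electronic energy above the minimum at the reactant end of the path at ωB97M-V/def2-TZVP//B3LYP-D3(BJ)/def2-SVP in the gas phase. The blind forecast of 24.0 kcal/mol for the barrier in electronic energy above the minimum at the reactant end of the path at ωB97M-V/def2-TZVP//B3LYP-D3(BJ)/def2-SVP in the gas phase lies 5.2 kcal/mol under the calculated value.

What separates the two ends of the path? Between them stands a 20.3 kcal/mol reaction energy in electronic energy between the minima at the two ends of the path at ωB97M-V/def2-TZVP//B3LYP-D3(BJ)/def2-SVP in the gas phase. At this level and between these minima, the step is more uphill than the forecaster's guess of close to thermoneutral.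

What kind of point crowns the climb? The optimised structure there has a single imaginary frequency of 267i cm-1. As for the course of the reorganization, along the path the bonds change in one stage.

What length does the breaking bond take? The optimised structures show C1-C4 at 1.58 Å at the reactant end of the path and C1-C4 at 2.24 Å at the transition state. The forecast of 2.08 Å for C1-C4 is 0.16 Å shorter than the calculated value.

What do the two ends of that bond carry? By bond order is meant the Wiberg bond order in the IAO basis, by charge the IAO charge, at B3LYP-D3(BJ)/def2-SVP. The carbonyl carbon shows a charge of 0.31 e on C1 at the reactant end of the path and a charge of 0.30 e on C1 at the transition state. The ring carbon bearing the tert-butoxy group shows a charge of 0.05 e on C4 at the reactant end of the path and a charge of -0.02 e on C4 at the transition state.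

How far have the bonds come at the saddle point? The calculation has a C1-C4 bond order of 0.31, and C1-C4 has covered 69% of the way to its product bond order. Around it stand a C1-C3 bond order of 1.38, a C5-C4 bond order of 1.30 and a C3-C5 bond order of 1.21. The blind forecast that the transition state would be central does not hold: the saddle point is late.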